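The first structure, `NC(=O)[C@H](O)C=O`, is an open chain of three carbons that carries four heteroatoms. With labels it reads `O=[C:9]([C@H:8](O)[CH:2]=[O:6])[NH2:4]`. C9 is the carbon of a primary amide: it bears a carbonyl oxygen and the amino nitrogen N4, and its remaining bond is to C8. C8 is a stereocentre that holds a hydroxyl group, a hydrogen and the aldehyde carbon C2, whose carbonyl oxygen is O6. The opening step leaves the amide group intact and changes where it is attached: in step 1 C9-O6 forms and C9-C8 breaks. In the reactant the four atoms involved, C9, C8, C2 and O6, are bonded in a row, with C9 at one terminus and O6 at the other. At the saddle point the reacting atoms form a ring of four atoms. The drawings of reactant and product show that the two inner bonds of that row change as well. C2-O6 drops to a single bond, and C2-C8 rises to a double bond. What does the saddle point show for each of these four bonds?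

In what follows, by bond order is meant the Wiberg bond order in the IAO basis, by charge the IAO charge, at B3LYP-D3(BJ)/def2-SVP on the data set's geometries. The optimised saddle point has lengths of 2.19 Å for C9-C8 and 1.87 Å for C9-O6 at the saddle point of step 1. The bond that breaks and the bond that forms carry a bond order of 0.30 for C9-C8 and a bond order of 0.41 for C9-O6. For the two bonds in between the calculation finds a bond order of 1.41 for C2-O6 and a bond order of 1.37 for C2-C8.

The product of this step is `NC(=O)O/C=C/O`, with labels `O=[C:9]([O:6]/[CH:2]=[CH:8]/O)[NH2:4]`. What can be read off it? C9 is bonded to three heteroatoms, namely its carbonyl oxygen, N4 and O6, and to no carbon. O6 is a bridging oxygen between C9 and C2. C2 and C8 are joined by a double bond, each bears one hydrogen, and C8 keeps its hydroxyl group. C8 has three neighbours in this molecule and is not drawn as a stereocentre; what the drawing fixes is the geometry of the double bond. Before any label is carried into the next step, what such a label is worth has to be stated.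

One atom, one label, from the first structure to the last: that is our bookkeeping. Among like atoms of a molecule the calculations do not say which one carries a label on.

The second step takes `[NH2:4][C:9](=O)[O:6]/[CH:2]=[CH:8]/O` as its reactant. In that molecule N4, C9, O6, C2 and C8 are bonded in a row, with the amino nitrogen at one terminus and the hydroxyl-bearing carbon at the other. In step 2 C9-C2 and N4-C8 form and C9-N4 breaks. The reacting atoms, C9, C2, C8 and N4, form a ring of four atoms at the saddle point; O6 is not among them. C2-C8 drops to a single bond between the reactant and the product as drawn. Set side by side, the reactant and the product of this step differ in where the amino group is attached, C9 in the one and C8 in the other, and in C9 having C2 as a neighbour in the product. Three bonds are drawn as made or broken here; what does the saddle point show for each?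

The computed geometry has lengths of 1.58 Å for C9-C2 and 2.01 Å for N4-C8 and 1.55 Å for C9-N4 at the saddle point of step 2. The two forming bonds carry a bond order of 0.67 for C9-C2 and a bond order of 0.44 for N4-C8. The remaining two bonds of the four-atom ring show a bond order of 0.80 for C9-N4 and a bond order of 1.12 for C2-C8.

The product is `N[C@@H](O)[C@@H]1OC1=O`, with labels `O=[C:9]1[O:6][C@H:2]1[C@H:8](O)[NH2:4]`. It holds a three-membered ring. The ring is made of C9, O6 and C2, and C9 keeps its carbonyl oxygen outside it. C8 stands outside the ring, bonded to C2, and carries the hydroxyl group, the amino nitrogen N4 and one hydrogen. Both C2 and C8 are drawn as stereocentres. From the first structure to the last, by the labels: C9-O6, C9-C2 and N4-C8 are there at the end and were not at the start; C9-C8 and C9-N4 were there at the start and are not at the end. How high do the two saddle points lie, and on what evidence is each of them tied to the two sides drawn for it?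

All energies here are electronic energies, without zero-point or thermal corrections, at B3LYP-D3/TZVP in the gas phase; a barrier counts from the molecule before its step, optimised on its own. The RGD1 data set reports no path followed from any of these saddle points at a DFT level: it tied each to its reaction by a trained classifier; the energies, at B3LYP-D3/TZVP, are the set's; the bond orders and charges, at B3LYP-D3(BJ)/def2-SVP on its geometries, are ours. The data set lists step 1 in the opposite direction: there the side told here as the reactant is listed as the product, and the barrier told here is counted from the data set's own energies of the saddle point and of that side. The numbers do not say that a molecule would take this road: the data set holds each step as an entry of its own, and the joining is ours: one entry's product is the next entry's reactant, and its energies in the two entries agree within 0.05 kcal/mol. The profile in kcal/mol, heights counted from the starting molecule: step 1, a barrier of 69.7 to a saddle point at 69.7, product at 10.9; step 2, a barrier of 75.6 to a saddle point at 86.5, product at 37.9.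

Three statements concern the barriers themselves, the two directions from the molecule between the steps, and the last structure. The largest barrier is step 2's, 75.6 kcal/mol; the largest rise, 86.5 kcal/mol, runs from the starting molecule to step 2's saddle point; both end at that saddle point: judged by electronic energy, no step of this chain is called the slowest. From the product of step 1 it is 58.8 kcal/mol back over step 1's saddle point and 75.6 kcal/mol on over step 2's: the way back is the lower one. For the last structure, this chain ends 37.9 kcal/mol above the starting molecule.

Three further statements concern heights counted over the whole chain. No point of this chain lies higher than the saddle point of step 2, 86.5 kcal/mol above the starting molecule. The largest rise from a point of this chain to a later saddle point is 86.5 kcal/mol, from the starting molecule to the saddle point of step 2. The product of step 1 lies 10.9 kcal/mol above the starting molecule; step 2's barrier is 75.6 kcal/mol; so its saddle point lies 86.5 kcal/mol above the starting molecule.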